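In `CC(C)C[CH2:2][CH2:9][N+:7](C)(C)[O-:1]>>CC(C)C[CH:2]=[CH2:9].C[N:7](C)[OH:1]` one bond has to be made, H2-O1, and two have to be broken, H2-C2 and C9-N7. As drawn, from left to right, this step is a Cope elimination. The reactant is an amine oxide, neutral overall, with two formal charges on neighbouring atoms: N7 is positive, and O1, bonded to nothing but N7, is negative. N7 has four bonds, to O1, to two methyl groups and to C9. C9 is a methylene carbon, bonded to N7 and to C2 and bearing two hydrogens. C2 is a methylene carbon as well: its two hydrogens are H2 and one unnamed hydrogen, and its remaining substituent is an isobutyl group. The reacting atoms thus make up a connected chain, O1, N7, C9, C2, H2, with O1 at one end and H2 at the other. The reaction joins the two ends of this chain and cuts it between C9 and N7. H2 leaves C2 and ends up on O1, C9-N7 breaks, and C2-C9 rises to a double bond. The nitrogen-oxygen bond and both methyl groups on N7 stay in place, as does the isobutyl group on C2. One reactant gives two products: a terminal alkene, in which C2 bears one hydrogen and the isobutyl group and C9 bears two hydrogens, and a neutral hydroxylamine, in which N7 bears the two methyl groups and O1, and O1 bears the former H2. Neither product carries a formal charge. Counted from the reactant at its lowest located minimum: electronic energies, gas phase, geometries from B3LYP-D3(BJ)/def2-SVP throughout. 18.9 kcal/mol at B3LYP-D3(BJ)/def2-SVP, 23.6 kcal/mol at B3LYP-D3(BJ)/def2-TZVP: this step's barrier moves by +4.7 kcal/mol between the two. For that change the class's median is +2.9 kcal/mol over 58 steps computed alike; eight of ten lie between +1.7 kcal/mol and +3.7 kcal/mol; this step lies over the upper end of that span. A next step of this class computed alike: its barrier at B3LYP-D3(BJ)/def2-SVP plus the class's median, give or take 1.2 kcal/mol, is what to expect at B3LYP-D3(BJ)/def2-TZVP: it held in eight of ten or more of these steps. This step's own sum, 21.8 kcal/mol, misses its barrier at B3LYP-D3(BJ)/def2-TZVP by 1.8 kcal/mol: more than the allowance; with nothing added the two barriers lie 4.7 kcal/mol apart; this step is one of the 58 steps counted.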